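The question is which bonds change in the step from `[CH2:1]=[CH:5][O:8][CH2:3][C:9](=[CH2:7])c1ccc(F)cc1` to `[CH2:3]=[C:9]([CH2:7][CH2:1][CH:5]=[O:8])c1ccc(F)cc1`, and how high its barrier is at each level of theory applied to it. In `[CH2:1]=[CH:5][O:8][CH2:3][C:9](=[CH2:7])c1ccc(F)cc1`, C9 carries the para-fluorophenyl group and two reacting neighbours: the methylene end C7, joined to C9 by a double bond, and the methylene carbon C3, which is bonded to the ether oxygen O8. On the far side of O8 stands the vinyl group, with C5 on the oxygen and the methylene end C1 at its terminus. The reacting atoms therefore run as a chain of six, from C1 through C5, O8, C3 and C9 to C7. Reading across to the product, the C1-C7 bond forms and the O8-C3 bond breaks. C5-O8 rises to a double bond, which makes the aldehyde group, and C3-C9 rises to a double bond. C1-C5 drops to a single bond, and C9-C7 drops to a single bond.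

As drawn, from left to right, this step is a Claisen-type [3,3]-sigmatropic rearrangement of an allyl vinyl or allyl aryl ether, sulfide or amine.

At the saddle point, the reacting atoms form a ring of six atoms in a boat shape. This saddle point and the minima on both sides were optimised at B3LYP-D3(BJ)/def2-SVP in the gas phase, and every other level here is a single point on those structures.

How high does the saddle point stand, and what energy separates the two sides? Barriers are counted from the reactant at its lowest located minimum; unless something else is named they are given in electronic energy, in the gas phase, at B3LYP-D3(BJ)/def2-SVP. The calculation finds a 31.0 kcal/mol barrier in electronic energy above the reactant at its lowest located minimum at B3LYP-D3(BJ)/def2-SVP in the gas phase. The energy balance of the step comes to a -17.6 kcal/mol reaction energy in electronic energy between the separate, relaxed molecules of the two sides at B3LYP-D3(BJ)/def2-SVP in the gas phase.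

What remains once the dispersion term is left out and the basis set stays? That single point gives a 33.1 kcal/mol barrier in electronic energy above the reactant at its lowest located minimum at B3LYP/def2-SVP//B3LYP-D3(BJ)/def2-SVP in the gas phase. Its energy balance is a -18.2 kcal/mol reaction energy in electronic energy between the separate, relaxed molecules of the two sides at B3LYP/def2-SVP//B3LYP-D3(BJ)/def2-SVP in the gas phase. At B3LYP-D3(BJ)/def2-SVP, in electronic energy, the D3(BJ) dispersion term lowers the barrier, counted from the reactant at its lowest located minimum, by 2.1 kcal/mol.

What do the remaining two levels give, taking M06-2X/6-31G(d) next and ωB97X-D/6-311+G(d,p) after it? The first of them yields a 37.4 kcal/mol barrier in electronic energy above the reactant at its lowest located minimum at M06-2X/6-31G(d)//B3LYP-D3(BJ)/def2-SVP in the gas phase. For the two sides it has a -17.0 kcal/mol reaction energy in electronic energy between the separate, relaxed molecules of the two sides at M06-2X/6-31G(d)//B3LYP-D3(BJ)/def2-SVP in the gas phase. Set against B3LYP-D3(BJ)/def2-SVP, M06-2X/6-31G(d)//B3LYP-D3(BJ)/def2-SVP raises the barrier, counted from the reactant at its lowest located minimum, by 6.4 kcal/mol, both in electronic energy in the gas phase. The second of them yields a 35.2 kcal/mol barrier in electronic energy above the reactant at its lowest located minimum at ωB97X-D/6-311+G(d,p)//B3LYP-D3(BJ)/def2-SVP in the gas phase. For the two sides it has a -20.4 kcal/mol reaction energy in electronic energy between the separate, relaxed molecules of the two sides at ωB97X-D/6-311+G(d,p)//B3LYP-D3(BJ)/def2-SVP in the gas phase. Set against B3LYP-D3(BJ)/def2-SVP, ωB97X-D/6-311+G(d,p)//B3LYP-D3(BJ)/def2-SVP raises the barrier, counted from the reactant at its lowest located minimum, by 4.2 kcal/mol, both in electronic energy in the gas phase.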